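In `COC(OC)/[CH:4]=[CH:1]/[CH2:8][O:5][C:3](C)=[CH2:2]` the oxygen O5 links two unsaturated parts. On one side stands the vinyl carbon C3, which bears a methyl group and the methylene end C2. On the other side the methylene carbon C8 leads through C1 to C4, and C4 carries a carbon with two methoxy groups. The product is `COC(OC)[C@H:4]([CH2:2][C:3](C)=[O:5])[CH:1]=[CH2:8]`. Read from the drawings, C2-C4 forms and O5-C8 breaks. C3-O5 rises to a double bond, and so does C8-C1, while C2-C3 drops to a single bond, as does C1-C4. The reacting atoms form a ring of six atoms at the transition state, and its shape is a boat.

The forecaster reasoned that the methyl group on C3 would help the reorganisation of the bonds somewhat. It reasoned that the group with the two methoxy groups takes no direct part and should change the barrier only slightly. The forecaster thought that eclipsing within the six-membered array would place a boat above the corresponding chair, and it guessed the barrier on that ground. For the reaction energy the forecaster argued that a strong carbonyl double bond would be won in exchange for an enol ether. It expected the ketone to add stability, and it expected the change from an inner alkene to an end vinyl group to give some of that back.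

Before any value is quoted the convention is fixed: energies are given in electronic energy at ωB97M-V/def2-TZVP//B3LYP-D3(BJ)/def2-SVP in the gas phase, unless something else is named, and a barrier is counted from the reactant at its lowest located minimum. For this boat saddle point the calculation finds a barrier of 34.9 kcal/mol in electronic energy above the reactant at its lowest located minimum at ωB97M-V/def2-TZVP//B3LYP-D3(BJ)/def2-SVP in the gas phase. The blind forecast of 32.0 kcal/mol for the barrier in electronic energy above the reactant at its lowest located minimum at ωB97M-V/def2-TZVP//B3LYP-D3(BJ)/def2-SVP in the gas phase came out 2.9 kcal/mol too low. Between the two sides the computed result is a reaction energy in electronic energy between the separate, relaxed molecules of the two sides at ωB97M-V/def2-TZVP//B3LYP-D3(BJ)/def2-SVP in the gas phase that comes to -22.3 kcal/mol. On that quantity, the blind forecast of -18.0 kcal/mol for the reaction energy in electronic energy between the separate, relaxed molecules of the two sides at ωB97M-V/def2-TZVP//B3LYP-D3(BJ)/def2-SVP in the gas phase came out 4.3 kcal/mol too high.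

The same saddle point gives other values once the level is changed on fixed geometries: with the saddle point and the minima on both sides kept as optimised at B3LYP-D3(BJ)/def2-SVP, the barrier in electronic energy above the reactant at its lowest located minimum in the gas phase comes to 28.7 kcal/mol at B3LYP-D3(BJ)/def2-SVP, 35.2 kcal/mol at M06-2X/6-311+G(d,p), 36.3 kcal/mol at M06-2X/def2-TZVP, 35.0 kcal/mol at ωB97X-D/def2-TZVP and 34.9 kcal/mol at ωB97M-V/def2-TZVP. Against the geometry's own level each shift can be stated separately. In electronic energy in the gas phase, the change from B3LYP-D3(BJ)/def2-SVP to M06-2X/6-311+G(d,p)//B3LYP-D3(BJ)/def2-SVP raises the barrier, counted from the reactant at its lowest located minimum, by 6.5 kcal/mol. In electronic energy in the gas phase, the change from B3LYP-D3(BJ)/def2-SVP to M06-2X/def2-TZVP//B3LYP-D3(BJ)/def2-SVP raises the barrier, counted from the reactant at its lowest located minimum, by 7.6 kcal/mol. In electronic energy in the gas phase, the change from B3LYP-D3(BJ)/def2-SVP to ωB97X-D/def2-TZVP//B3LYP-D3(BJ)/def2-SVP raises the barrier, counted from the reactant at its lowest located minimum, by 6.3 kcal/mol.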